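`FC(F)(F)[C:4]([CH:5]=[CH2:1])=[CH2:6].O=C1C=C(Br)C(=O)[CH:3]=[CH:2]1`

The ring in which the bonds change has six atoms at the saddle point: C1, C5, C4, C6, C3 and C2, and the transition state is endo. What must be known about these atoms before any energy is asked for? First, where they sit in the drawn molecules. In `[CH2:1]=[CH:5][C:4](=[CH2:6])C(F)(F)F`, C1 and C6 are the methylene ends of the chain C1, C5, C4, C6, and C4 bears the trifluoromethyl group. In `O=C1[CH:2]=[CH:3]C(=O)C(Br)=C1`, C2 and C3 are the ring carbons joined by the double bond that carries no bromine. Two bonds form: C1-C2 and C6-C3. C5-C4 rises to a double bond. C1-C5, C4-C6 and C2-C3 each drop to a single bond. The product `O=C1C=C(Br)C(=O)[C@@H]2CC(C(F)(F)F)=CC[C@H]12` still carries the bromine and the trifluoromethyl group.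

The step drawn here, read from left to right, is a Diels-Alder reaction.

Where do the geometries come from? The saddle point and the minima on both sides were optimised at B3LYP-D3(BJ)/def2-SVP, in the gas phase; every other level here is a single point on those geometries. Three questions remain open. How high is the barrier at the geometry's own level? What do the other levels give for this same saddle point? And how large is each shift, and in which direction?

Unless something else is named, an energy here is an electronic energy at B3LYP-D3(BJ)/def2-SVP in the gas phase, and a barrier is counted from the separated molecules. For the first question, the calculation brings a barrier in electronic energy above the separated molecules at B3LYP-D3(BJ)/def2-SVP in the gas phase that comes to 4.9 kcal/mol. Now the other levels, taken in turn. A single point on those geometries yields a barrier in electronic energy above the separated molecules at B3LYP/6-31G(d)//B3LYP-D3(BJ)/def2-SVP in the gas phase that comes to 18.2 kcal/mol. The second single point yields a barrier in electronic energy above the separated molecules at PBE0-D3(BJ)/def2-SVP//B3LYP-D3(BJ)/def2-SVP in the gas phase that comes to 3.2 kcal/mol.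

What lies between the two ends of the step, the separated reactants and the product? The geometry's own level gives a reaction energy of -46.8 kcal/mol in electronic energy between the separate, relaxed molecules of the two sides at B3LYP-D3(BJ)/def2-SVP in the gas phase. The first single point brings a reaction energy of -36.3 kcal/mol in electronic energy between the separate, relaxed molecules of the two sides at B3LYP/6-31G(d)//B3LYP-D3(BJ)/def2-SVP in the gas phase. The second brings a reaction energy of -57.7 kcal/mol in electronic energy between the separate, relaxed molecules of the two sides at PBE0-D3(BJ)/def2-SVP//B3LYP-D3(BJ)/def2-SVP in the gas phase.

One question is left, and a sceptic wants it answered level by level, in the same order. Going from B3LYP-D3(BJ)/def2-SVP to B3LYP/6-31G(d)//B3LYP-D3(BJ)/def2-SVP, in electronic energy in the gas phase, raises the barrier, counted from the separated molecules, by 13.2 kcal/mol. For the second single point, going from B3LYP-D3(BJ)/def2-SVP to PBE0-D3(BJ)/def2-SVP//B3LYP-D3(BJ)/def2-SVP, in electronic energy in the gas phase, lowers the barrier, counted from the separated molecules, by 1.7 kcal/mol.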